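Student: In `C/[CH:7]=[CH:3]\N.C/[N:5]=[CH:4]/C>>C[N:5]1[CH:3](N)[CH:7](C)[CH:4]1C`, what has to be made and given up between the labelled atoms, and how far does the barrier depend on the kind of calculation behind it?

Tutor: C4-C7 forms and N5-C3 forms, while C3-C7 drops to a single bond and C4-N5 drops to a single bond. The steps of one class all share one pattern of changing bonds between the same elements; in this step a carbon-carbon bond forms, a carbon-nitrogen bond forms, a carbon-carbon double bond becomes a single bond and a carbon-nitrogen double bond becomes a single bond; the members are steps that start from two molecules, taken from a public data set and computed anew. The class takes in which changing bonds share an atom and leaves out all else in a structure; in size the members go up to 10 non-hydrogen atoms. Take the two molecules one at a time. The alkene is an open chain of three carbons, an aminopropene, and C7 and C3 are its double-bonded carbons, each with one hydrogen. C7 carries a methyl group and C3 carries an amino group, and the drawing sets these two groups on the same side of the double bond. The imine has C4 double-bonded to N5. C4 carries a methyl group and one hydrogen, N5 carries a methyl group, and the drawing sets these two methyl groups on opposite sides of the double bond. At the saddle point the reacting atoms C3, C7, C4 and N5 form a ring of four atoms. The product holds a new saturated ring of three carbons and one nitrogen. In it N5 bears its methyl group and two ring carbons, C3 bears the amino group, and C4 and C7 each bear a methyl group.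

The geometries come from B3LYP-D3(BJ)/def2-SVP; the barriers, electronic energies in the gas phase, count from the separated molecules. Between B3LYP-D3(BJ)/def2-SVP and ωB97M-V/def2-TZVP this step's barrier moves by +2.4 kcal/mol: from 50.1 kcal/mol to 52.5 kcal/mol. For that change the class's median is +2.7 kcal/mol over 85 steps computed alike; eight of ten lie between +1.2 kcal/mol and +4.6 kcal/mol; this step lies inside that span. For a next step computed alike expect the barrier at ωB97M-V/def2-TZVP within 1.9 kcal/mol of its barrier at B3LYP-D3(BJ)/def2-SVP plus the class's median: in the class itself that held for eight of ten or more of the steps. Taken as it is, this step's barrier at B3LYP-D3(BJ)/def2-SVP misses the one at ωB97M-V/def2-TZVP by 2.4 kcal/mol; with the median added the sum reads 52.8 kcal/mol and misses by 0.3 kcal/mol: within the allowance. This step is one of the 85 steps counted.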